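`C[C:7](C)([C:4]#[CH:5])[O:8][S@@:6](=O)c1cccc([N+](=O)[O-])c1`

The bonds to make and break are C5-S6 and C7-O8, in `C[C:7](C)([C:4]#[CH:5])[O:8][S@@:6](=O)c1cccc([N+](=O)[O-])c1>>C[C:7](C)=[C:4]=[CH:5][S:6](=O)(c1cccc([N+](=O)[O-])c1)=[O:8]`. The step drawn here, read from left to right, is a [2,3] rearrangement of a propargyl sulfinate to an allenyl sulfone. The reactant is a sulfinate: S6 carries one doubly bonded oxygen, a benzene ring with a nitro group meta to the sulfur, and O8, which links it to C7. S6 is a stereocentre, drawn with one definite configuration. C7 bears two methyl groups and is joined to C4, and C4 is triply bonded to C5, the end of the alkyne, which carries one hydrogen. C5-S6 forms, joining the sulfur to that alkyne end, two bonds away from C7 along the carbon chain. C7-O8 breaks, taking the oxygen off the carbon with the two methyl groups. C4-C7 rises to a double bond. C5-C4, triple in the reactant, is a double bond in the product, where C4 is the middle carbon of the allene and C7 and C5 are its two ends. O8-S6 rises to a double bond. In the product, S6 holds two doubly bonded oxygens, the benzene ring and C5, and as drawn it is no stereocentre. At the saddle point the reacting atoms form a ring of five atoms: C4, C5, S6, O8 and C7. Each barrier stands above the reactant at its lowest located minimum; every structure stays as optimised in the gas phase; a solvent model changes the energy alone; the barriers told here are electronic energies, all at B3LYP-D3(BJ)/def2-SVP. The barrier of this step is 29.6 kcal/mol in the gas phase, 27.9 kcal/mol in a conductor-like polarizable continuum model of acetonitrile: a change of -1.7 kcal/mol. Taking the 85 counted steps of the class together, eight of ten shifts lie from -3.0 kcal/mol to -1.3 kcal/mol, around a median of -1.9 kcal/mol; this step is one of the counted; it lies within that span. For a further step that belongs to this class, take 1.9 kcal/mol off the value in the gas phase, and the result estimates that step's barrier in the conductor-like model of acetonitrile; the margin that goes with the estimate is 1.1 kcal/mol, the farthest that the span runs from its median; the margin takes up the spread of the shift: how near a continuum model comes to a real solvent is another matter; the margin of this class is larger than half of its median shift (1.1 kcal/mol against 1.9 kcal/mol): in eight of ten counted steps the barrier shifts the same way, by -3.0 kcal/mol at one end and -1.3 kcal/mol at the other, so the class gives the direction and not the size. Worked through for this step, 29.6 kcal/mol less 1.9 kcal/mol equals 27.7 kcal/mol; computed in the conductor-like model of acetonitrile, the barrier is 27.9 kcal/mol, so that 0.2 kcal/mol lies between the two, inside the margin; without the 1.9 kcal/mol of the rule the gap is 1.7 kcal/mol.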